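`CO[C:3]1=[C:8](F)[CH2:6][C:5](=O)[O:2][CH2:7]1`

Take the ring first, and put your finger on what sits where. You have a six-membered ring with one ring oxygen, O2, bonded to a carbonyl carbon, C5. C5 also carries the carbonyl oxygen, so this part of the ring is a cyclic ester. C6 is a methylene carbon between C5 and C8. C8 bears a fluorine atom. C3 bears a methoxy group, and C3 and C8 are joined by the ring double bond. C7, the second methylene carbon, links C3 to O2. Both ends of the double bond therefore carry a substituent, and each methylene carbon stands next to one of them.

Here is the reaction as drawn: `CO[C:3]1=[C:8](F)[CH2:6][C:5](=O)[O:2][CH2:7]1>>CO[C:3]([C:8](F)=[CH2:6])=[CH2:7].O=[C:5]=[O:2]`.

The step drawn here, read from left to right, is a retro-hetero-Diels-Alder loss of carbon dioxide from a 3,6-dihydro-2-pyranone to a diene.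

Which bonds must change? Compare the two sides atom by atom. C6-C5 breaks and C7-O2 breaks, and these two ring bonds are what release the carbon dioxide. In that carbon dioxide, O2-C5 rises to a double bond. On the carbon side, C6-C8 rises to a double bond, C3-C7 rises to a double bond, and C8-C3 drops to a single bond. The methoxy group stays on C3 and the fluorine stays on C8.

Before any energy, hear how a forecaster reasoned from these structures alone. The forecaster expected a single transition state and one stage, with no intermediate on the way. The forecaster judged the carbon-oxygen bond at C7 to be weaker than C6-C5. The forecaster thought that a positive charge spread over C7 and the old double bond should find help from the methoxy group on C3 and the fluorine on C8, though it was probably mistaken about the methoxy group, which sits on the middle carbon of that allyl unit and cannot share the charge by resonance. It reasoned that C7-O2 should run ahead, with C6-C5 coming close behind. It pictured the transition state as central, with both bonds stretched and neither gone. The forecaster also guessed a figure for the barrier.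

Now walk along the path, from the reactant end to the product end. Two conventions come first. Unless something else is named, an energy here is an electronic energy at B3LYP-D3(BJ)/def2-SVP in the gas phase, and a barrier is counted from the minimum at the reactant end of the path. The bond orders are of Wiberg's kind, in the IAO basis.

How many stages do you meet on the way? The blind forecast that the path would run in one stage holds: the path has a single stage.

Keep your eyes on the two ring bonds that must break, C7-O2 and C6-C5. Where do they stand at this point of the climb? 23% into the stretch of the path in which the bonds change, the electronic energy at B3LYP-D3(BJ)/def2-SVP in the gas phase stands at 31.2 kcal/mol above the minimum at the reactant end of the path; C6-C5 is 1.57 Å long (bond order 0.89), C7-O2 is 1.85 Å long (0.67).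

Now go to the top. Where does the transition state lie? The transition state lies at 48% of the stretch of the path in which the bonds change. The blind forecast that the transition state would be central holds: judged by how far the bond changes have come, the transition state is central.

How high is that top? In the calculation the climb comes out as a 39.8 kcal/mol barrier in electronic energy above the minimum at the reactant end of the path at B3LYP-D3(BJ)/def2-SVP in the gas phase. Beside it stands a 44.2 kcal/mol barrier in electronic energy above the minimum at the reactant end of the path at ωB97M-V/def2-TZVP//B3LYP-D3(BJ)/def2-SVP in the gas phase. On the height of the climb, the blind forecast of 45.0 kcal/mol for the barrier in electronic energy above the minimum at the reactant end of the path at B3LYP-D3(BJ)/def2-SVP in the gas phase lies 5.2 kcal/mol over the calculated value.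

Do the two bonds change together or one after the other? C7-O2 is half changed at 38% of the stretch of the path in which the bonds change, and C6-C5 is half changed at 62% of that stretch. Concerning the sequence, the blind forecast that C7-O2 would change before C6-C5 along the path holds: along the path C7-O2 changes before C6-C5.

Now step past the transition state. What is left of C7-O2 and C6-C5 there? 75% into the stretch of the path in which the bonds change, the electronic energy at B3LYP-D3(BJ)/def2-SVP in the gas phase stands at 30.2 kcal/mol above the minimum at the reactant end of the path; C6-C5 is 2.01 Å long (bond order 0.30), C7-O2 is 2.37 Å long (0.06).

At 75% of that stretch the path is not yet at its end: the energy there lies 33.3 kcal/mol above the minimum at the product end of the path. The calculation closes with a reaction energy in electronic energy between the minima at the two ends of the path at B3LYP-D3(BJ)/def2-SVP in the gas phase that comes to -3.1 kcal/mol.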